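Look at the starting molecule, `C[C:8](C[C@H:6](C)[C:4](C)=O)=[O:2]`, and see what sits on the reacting atoms. C8 is a ketone carbon: it carries a methyl group, the doubly bonded oxygen O2, and a methylene group that links it to C6. C6 carries a hydrogen, a methyl group and an acetyl group whose carbonyl carbon is C4. Now look at the product, `C[C@@:8]1([O:2][C:4](C)=O)C[C@@H:6]1C`. The acetyl group has left C6 and sits on O2 as an acetate ester, and C6, C8 and the methylene carbon between them make a three-membered ring.

Which bonds have to change? C6-C4 breaks. C4-O2 forms. C6-C8 forms, and C8-O2 drops to a single bond. The four reacting atoms C6, C4, O2 and C8 make a ring of four atoms at the transition state.

What would you expect with nothing but these drawings in front of you? The forecaster reasoned that C6 should be helped by its neighbouring carbonyl group as C6-C4 stretches (probably a mistake, since the only carbonyl group bonded to C6 is the one that leaves), and that C4 should be electrophilic enough to be caught by O2. It reasoned that the move of the acetyl group from carbon to oxygen should therefore run ahead of ring closure, so that C6-C4 would change before C6-C8. The forecaster judged the step to be an energetic climb, and it thought the cost of the small ring would be paid only at the end. From that the forecaster inferred that the transition state would lie late. The forecaster pictured acyl transfer and ring closure as separate events, so that the path would run in two stages through one saddle point. For the barrier the forecaster argued that cutting an unactivated carbon-carbon bond with no catalyst should be costly.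

Now walk the path with me. Two conventions come before any number. On the energies: unless something else is named, an energy here is an electronic energy at B3LYP-D3(BJ)/def2-SVP in the gas phase, and a barrier is counted from the minimum at the reactant end of the path. On the bonds: bond orders are Wiberg bond orders in the IAO basis and charges are IAO charges.

Where do the atoms stand a little way into the stretch? Keep your eye on the acetyl carbon C4 and its two partners, C6 and O2: at 25% of the stretch of the path in which the bonds change the electronic energy at B3LYP-D3(BJ)/def2-SVP in the gas phase is 49.8 kcal/mol above the minimum at the reactant end of the path, with C6-C8 at 2.19 Å (bond order 0.05), C4-O2 at 1.88 Å (0.24), C6-C4 at 1.87 Å (0.74).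

How high is the top? The path's own level has a barrier in electronic energy above the minimum at the reactant end of the path at B3LYP-D3(BJ)/def2-SVP in the gas phase that comes to 76.3 kcal/mol. A single-point energy on the same geometry yields a barrier in electronic energy above the minimum at the reactant end of the path at ωB97M-V/def2-TZVP//B3LYP-D3(BJ)/def2-SVP in the gas phase that comes to 79.5 kcal/mol. On the height, the blind forecast of 55.0 kcal/mol for the barrier in electronic energy above the minimum at the reactant end of the path at B3LYP-D3(BJ)/def2-SVP in the gas phase was 21.3 kcal/mol too low.

And where along the stretch is that top? The transition state comes at 53% of the stretch of the path in which the bonds change. As to its position, the blind forecast that the transition state would be late does not hold: judged by how far the bond changes have come, the transition state is central.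

Do the bonds change one by one? The forecast that C6-C4 would change before C6-C8 along the path has the numbers leaning in its favour: the bond orders early in the stretch put C6-C4 ahead, though the lead is not wide enough on every measure for a firm call.

What about the profile as a whole? Concerning its shape, the forecast that the path would run in two stages does not hold: the path has a single stage.

Finally, go to the product end and look at the new ring bond and the new ester bond: at 99% of the stretch of the path in which the bonds change the electronic energy at B3LYP-D3(BJ)/def2-SVP in the gas phase is 42.8 kcal/mol above the minimum at the reactant end of the path, with C6-C8 at 1.63 Å (bond order 0.90), C4-O2 at 1.38 Å (0.95), C6-C4 at 2.61 Å (0.01).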